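Which bonds have to be made and broken in `Cl[C:4]#[N+:5][O-:8].[CH2:7]=[O:6]>>Cl[C:4]1=[N:5][O:8][CH2:7][O:6]1`? The step drawn here, read from left to right, is a 1,3-dipolar cycloaddition of a nitrile oxide to a carbonyl group. You need two new bonds: C4-O6 forms and O8-C7 forms. What gives way on the other side? No bond breaks outright: O6-C7 drops to a single bond, and C4-N5 drops to a double bond. Now look at the molecules. On the left you have a nitrile oxide with chlorine on C4, a triple bond from C4 to N5, and O8 on N5; as drawn, N5 carries the positive charge and O8 the negative one. Its partner is formaldehyde, where C7 is a methylene end with two hydrogens, double-bonded to O6. And on the right? You find one neutral molecule, a five-membered ring running C4, N5, O8, C7, O6 and back to C4. In that ring, C7 is a methylene group between two oxygens, O6 and O8. The geometries come from B3LYP-D3(BJ)/def2-SVP and stay the same at both levels; all energies are electronic energies in the gas phase; by reaction energy is meant the difference between the separate, relaxed molecules of the two sides. For this step the calculation gives a reaction energy of -42.4 kcal/mol at B3LYP-D3(BJ)/def2-SVP and of -50.9 kcal/mol at ωB97M-V/def2-TZVP; the shift is -8.5 kcal/mol. For this class (73 counted steps), the shift has its median at -7.9 kcal/mol; -9.0 kcal/mol to -6.8 kcal/mol holds eight of ten; this step is among those counted and lies inside that span. On a further step of the class, the estimate of the reaction energy at ωB97M-V/def2-TZVP is the value at B3LYP-D3(BJ)/def2-SVP less 7.9 kcal/mol, with a margin of 1.1 kcal/mol, as far as that span reaches from the median; such a margin covers the move from one level to the other and says nothing of the error left at the second. For this step the rule yields -42.4 kcal/mol less 7.9 kcal/mol, that is -50.3 kcal/mol, against -50.9 kcal/mol at ωB97M-V/def2-TZVP, a gap of 0.6 kcal/mol, inside the margin.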